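`N#C[C:9]1=[C:5](C#N)[C@H:2]2[CH2:6][CH2:7][C@@H:10]1[CH:1]=[C:8]2c1cccc(Cl)c1`

We have two bonds to break, C2-C6 and C10-C7, in this labelled reaction: `N#C[C:9]1=[C:5](C#N)[C@H:2]2[CH2:6][CH2:7][C@@H:10]1[CH:1]=[C:8]2c1cccc(Cl)c1>>N#C[c:9]1[c:5](C#N)[cH:2][c:8](-c2cccc(Cl)c2)[cH:1][cH:10]1.[CH2:6]=[CH2:7]`. No new single bond between two separate fragments appears anywhere on the board. C6 and C7 form the bridge that joins C2 to C10, and once both of those bonds are gone the bridge leaves as `[CH2:6]=[CH2:7]`, where C7-C6 rises to a double bond. What stays behind is the ring of six carbons, with cyano groups on C5 and C9 and the chlorophenyl group on C8, and it ends up as `N#Cc1ccc(-c2cccc(Cl)c2)cc1C#N`. As drawn, from left to right, this step is a retro-Diels-Alder loss of an alkene from a bicyclooctadiene to an arene.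

Let us fix where our structures come from. The saddle point and the minima on both sides were optimised at B3LYP-D3(BJ)/def2-SVP in the gas phase, and every other level we mention here is a single point on those structures. So we have two open questions. How high is this saddle point at each level? And how far does each number stand from the one at the level of the optimisation?

Before we write any energy down, barriers are counted from the reactant at its lowest located minimum; unless something else is named they are given in electronic energy, in the gas phase, at B3LYP-D3(BJ)/def2-SVP. Our saddle point starts the list with a 30.9 kcal/mol barrier in electronic energy above the reactant at its lowest located minimum at B3LYP-D3(BJ)/def2-SVP in the gas phase. Breaking C2-C6 and C10-C7 then costs a 28.2 kcal/mol barrier in electronic energy above the reactant at its lowest located minimum at B3LYP-D3(BJ)/def2-TZVP//B3LYP-D3(BJ)/def2-SVP in the gas phase. Staying with the same saddle point, we write a 35.0 kcal/mol barrier in electronic energy above the reactant at its lowest located minimum at PBE0-D3(BJ)/def2-TZVP//B3LYP-D3(BJ)/def2-SVP in the gas phase. The next line for this structure carries a 34.1 kcal/mol barrier in electronic energy above the reactant at its lowest located minimum at M06-2X/6-311+G(d,p)//B3LYP-D3(BJ)/def2-SVP in the gas phase. The list closes with a 37.7 kcal/mol barrier in electronic energy above the reactant at its lowest located minimum at ωB97X-D/6-311+G(d,p)//B3LYP-D3(BJ)/def2-SVP in the gas phase.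

Now we turn to the two ends of the path, with `N#CC1=C(C#N)[C@H]2C=C(c3cccc(Cl)c3)[C@@H]1CC2` on one side and the two separated products on the other. In the same order of levels, we start with a reaction energy of 4.7 kcal/mol in electronic energy between the separate, relaxed molecules of the two sides at B3LYP-D3(BJ)/def2-SVP in the gas phase. Beside it we put a reaction energy of -1.5 kcal/mol in electronic energy between the separate, relaxed molecules of the two sides at B3LYP-D3(BJ)/def2-TZVP//B3LYP-D3(BJ)/def2-SVP in the gas phase. The third entry is a reaction energy of 10.1 kcal/mol in electronic energy between the separate, relaxed molecules of the two sides at PBE0-D3(BJ)/def2-TZVP//B3LYP-D3(BJ)/def2-SVP in the gas phase. Then we have a reaction energy of 6.3 kcal/mol in electronic energy between the separate, relaxed molecules of the two sides at M06-2X/6-311+G(d,p)//B3LYP-D3(BJ)/def2-SVP in the gas phase. The final entry is a reaction energy of 7.7 kcal/mol in electronic energy between the separate, relaxed molecules of the two sides at ωB97X-D/6-311+G(d,p)//B3LYP-D3(BJ)/def2-SVP in the gas phase.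

Back to the saddle point, and to our second question, taking the levels one at a time. To begin, in electronic energy in the gas phase, the change from B3LYP-D3(BJ)/def2-SVP to B3LYP-D3(BJ)/def2-TZVP//B3LYP-D3(BJ)/def2-SVP lowers the barrier, counted from the reactant at its lowest located minimum, by 2.7 kcal/mol. Next, in electronic energy in the gas phase, the change from B3LYP-D3(BJ)/def2-SVP to PBE0-D3(BJ)/def2-TZVP//B3LYP-D3(BJ)/def2-SVP raises the barrier, counted from the reactant at its lowest located minimum, by 4.1 kcal/mol. Then, in electronic energy in the gas phase, the change from B3LYP-D3(BJ)/def2-SVP to M06-2X/6-311+G(d,p)//B3LYP-D3(BJ)/def2-SVP raises the barrier, counted from the reactant at its lowest located minimum, by 3.2 kcal/mol. And finally, in electronic energy in the gas phase, the change from B3LYP-D3(BJ)/def2-SVP to ωB97X-D/6-311+G(d,p)//B3LYP-D3(BJ)/def2-SVP raises the barrier, counted from the reactant at its lowest located minimum, by 6.8 kcal/mol.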